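`[CH2:8]=[N+:5]=[N-:4].COC[CH:1]=[CH2:3]>>COC[C@H:1]1[N:4]=[N:5][CH2:8][CH2:3]1`

`[CH2:8]=[N+:5]=[N-:4].CS[CH:1]=[CH2:3]>>CS[C@H:1]1[N:4]=[N:5][CH2:8][CH2:3]1`

One class holds both reactions shown: taken from left to right as drawn, either one is a 1,3-dipolar cycloaddition of a diazo compound to an alkene.

Same in the methoxymethyl member and the methylthio member: the left-hand side holds the diazo compound, atoms C8, N5 and N4 in a chain, beside a terminal alkene whose double-bonded carbons are C1 and C3. The right-hand side of each holds one molecule, a five-membered ring running C1, N4, N5, C8, C3. Two bonds form in both reactions: C8-C3 and N4-C1. C8-N5 drops to a single bond, C3-C1 drops to a single bond, and the formal charges on N5 and N4 are gone from the right-hand side. The one group that changes sits on C1, an atom whose bonds change, on both sides of each reaction. In the methoxymethyl member it is a methoxymethyl group, attached to C1 through its methylene carbon. In the methylthio member it is a methylthio group, attached to C1 through its sulfur.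

Lower means more negative or less positive, and a lower member is named only where the two differ by more than 1.0 kcal/mol; neither the level nor the medium changes: each number is a reaction energy at B3LYP-D3(BJ)/def2-SVP in the gas phase; right-hand side less left-hand side, taken between the separate, relaxed molecules of the two sides: that is either member's reaction energy; the same structures, optimised at B3LYP-D3(BJ)/def2-SVP, are used for both kinds of energy, and the harmonic frequencies come from that level; each free energy is that of ideal gases at 1 atm and 298.15 K; two molecules end as one in both reactions: translation and rotation are given up for vibration, a loss of entropy that the free energy counts and the electronic energy does not. In electronic energy the reaction energy of the methoxymethyl member is -35.9 kcal/mol and that of the methylthio member -34.2 kcal/mol: a difference of 1.7 kcal/mol, and the methoxymethyl member lies lower. The reaction energies in free energy are -18.2 kcal/mol (the methoxymethyl member) and -15.5 kcal/mol (the methylthio member), so that the methoxymethyl member lies 2.7 kcal/mol lower. The difference, the methylthio member's reaction energy less the methoxymethyl member's, is what a formal exchange would cost or give: the methylthio member's reaction forwards together with the methoxymethyl member's backwards. The step from electronic energy to free energy changes the reaction energy of the methoxymethyl member by +17.7 kcal/mol and that of the methylthio member by +18.7 kcal/mol; the difference between the two changes by 1.0 kcal/mol, from +1.7 kcal/mol to +2.7 kcal/mol. In this class, where 132 pairs of 150 reactions are counted, a reaction energy shifts by 17.9 kcal/mol in the median, a difference by 0.4 kcal/mol (sizes only); eight in ten differences change by 0.8 kcal/mol at most; ranking is possible in electronic energy for 92 pairs: in free energy the ranking comes out the same in 81, opposite in none, too close to call in 11; this pair was itself counted. On a further pair from this class, take the difference in free energy to be its value in electronic energy: within 0.8 kcal/mol of that value eight times out of ten; the ranking is kept in 81 of 92 ranked pairs; the 0.4 kcal/mol of a difference compares with 17.9 kcal/mol for a reaction energy on its own: at least double; whether the harmonic treatment is right in itself, these counts do not say. This pair's own difference changes by 1.0 kcal/mol between the two settings, outside the rule's 0.8 kcal/mol; in electronic energy as in free energy, the lower reaction energy belongs to the methoxymethyl member.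

How often such an estimate holds was counted on some computed cases of the class; for further cases it may hold less often.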